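`C[C@@:3]1(c2ccoc2)[CH2:6][C:7](=O)[O:2]1`

Study note, read off the drawing. C3 bears a methyl group and a furan ring, the furan joined through a ring carbon that has no bond to the furan oxygen, and C3 is a stereocentre as drawn. Its ring neighbour C6 is a plain methylene, and C7 beside that is a carbonyl carbon, singly bonded to the ring oxygen O2.

The step as drawn: `C[C@@:3]1(c2ccoc2)[CH2:6][C:7](=O)[O:2]1>>C[C:3](c1ccoc1)=[O:2].O=[C:7]=[CH2:6]`.

As drawn, from left to right, this step is a [2+2] cycloreversion of a beta-lactone to a ketene and a carbonyl compound.

The reactant `C[C@@:3]1(c2ccoc2)[CH2:6][C:7](=O)[O:2]1` is the beta-lactone, and its ring has four atoms. Going round it: C3 to C6, C6 to C7, C7 to O2, O2 back to C3. Two ring bonds are cut, on opposite sides of the ring: C6-C3 breaks and O2-C7 breaks. One fragment holds C3 and O2, the other C6 and C7.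

On the product side, `C[C:3](=[O:2])c1ccoc1` is a methyl ketone whose carbonyl group is made of C3 and O2: C3-O2 rises to a double bond. Then `[CH2:6]=[C:7]=O` is the ketene, with C6 as its methylene end and C7 as its central carbon: C6-C7 rises to a double bond. Neither product holds a bond between atoms that were unbonded in the reactant. The ketone's oxygen is the former ring oxygen O2, and the ketene's oxygen is the lactone's carbonyl oxygen. The stereocentre at C3 is gone in the ketone.

The class is one in which one molecule becomes two; the geometries, the harmonic frequencies and the energies all come from one level, B3LYP-D3(BJ)/def2-SVP in the gas phase; each reaction energy is the difference between the separate, relaxed molecules of the two sides: what the product side has, less what the reactant side has; each species counts as an ideal gas at 1 atm, 298.15 K. The electronic reaction energy of this step, 24.8 kcal/mol, becomes 7.4 kcal/mol in free energy: the correction amounts to -17.4 kcal/mol. By itself the entropy term is -13.9 kcal/mol: each of the two products has translation and rotation of its own, where the one reactant had a single share; the remaining -3.5 kcal/mol of the correction comes from zero-point energy and thermal enthalpy. Leaving the class aside and counting all 8,144 computed steps in which one molecule becomes two, none larger than 24 non-hydrogen atoms, around a median of -15.1 kcal/mol, four in five of the corrections lie from -17.1 kcal/mol to -13.3 kcal/mol; for a step whose class is not counted, that gives: electronic reaction energy less 15.1 kcal/mol, margin 2.0 kcal/mol. The margin is too narrow for some kinds of splitting, though, which take off about 18 kcal/mol. Within the class, over 167 counted steps, the correction has its median at -17.5 kcal/mol; -18.4 kcal/mol to -16.9 kcal/mol holds four of five; this step's own correction lies inside that range. With the class known, take 17.5 kcal/mol off a further step's electronic reaction energy to get the one in free energy, with a margin of 0.9 kcal/mol, as far as that range reaches from the median; a margin here is on the correction alone, not on the reaction energy's own accuracy. This step by the coarser rule: 9.7 kcal/mol, against 7.4 kcal/mol from the calculation, a gap of 2.3 kcal/mol, outside that rule's margin of 2.0 kcal/mol. With the class's median instead, 24.8 kcal/mol less 17.5 kcal/mol makes 7.3 kcal/mol, 0.1 kcal/mol away from the computed 7.4 kcal/mol, inside the class's margin of 0.9 kcal/mol; of the two the class's rule lands nearer.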